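The groups next to the reacting atoms can be read straight off the drawing: `C[Si](C)(C)[N:5]=[N+:4]=[N-:9].C/[CH:2]=[CH:7]\CC#N>>C[Si](C)(C)[N:5]1[N:4]=[N:9][C@H:7](CC#N)[C@@H:2]1C`. In the azide `C[Si](C)(C)[N:5]=[N+:4]=[N-:9]`, N5 carries the trimethylsilyl group, N4 is the central nitrogen with the formal positive charge, and N9 is the terminal nitrogen with the formal negative charge and no substituent. In the alkene `C/[CH:2]=[CH:7]\CC#N`, C2 carries a methyl group, while C7 carries a methylene group that bears the cyano group; each of the two carbons also holds one hydrogen. As drawn, from left to right, this step is a 1,3-dipolar cycloaddition of an azide to an alkene.

The product `C[C@H:2]1[C@@H:7](CC#N)[N:9]=[N:4][N:5]1[Si](C)(C)C` shows what has to happen. Two bonds form, N5-C2 and N9-C7. They close a ring of five atoms, N5, N4, N9, C7 and C2, with the trimethylsilyl group on N5, the methyl group on C2 and the cyanomethyl group on C7. C2-C7 drops to a single bond, and so does N5-N4. N4-N9 is drawn double on both sides. Two things stay open from the drawing alone: the place of the transition state along the path, and the order in which the two new bonds change.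

For the path that follows, unless something else is named, an energy here is an electronic energy at B3LYP-D3(BJ)/def2-SVP in the gas phase and a barrier is counted from the complex of the two partners. Likewise, by bond order is meant the Wiberg bond order in the IAO basis. The pairs to watch are N5 with C2 and N9 with C7. At 2% of the stretch of the path in which the bonds change, the electronic energy at B3LYP-D3(BJ)/def2-SVP in the gas phase is 11.8 kcal/mol above the complex of the two partners, with N5-C2 at 2.50 Å (bond order 0.06), N9-C7 at 2.56 Å (0.05).

Where does the transition state lie? The transition state comes at 46% of the stretch of the path in which the bonds change. Judged by how far the bond changes have come, the transition state is early. In the calculation, the climb to it comes out as a 24.3 kcal/mol barrier in electronic energy above the complex of the two partners at B3LYP-D3(BJ)/def2-SVP in the gas phase. Beside it stands a 28.3 kcal/mol barrier in electronic energy above the complex of the two partners at ωB97M-V/def2-TZVP//B3LYP-D3(BJ)/def2-SVP in the gas phase.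

Do N5-C2 and N9-C7 change one after the other, or side by side? Along the path N9-C7 and N5-C2 change together. Along the path the bonds change in one stage.

Again the look goes to the pairs N5 with C2 and N9 with C7. At 96% of the stretch of the path in which the bonds change, the electronic energy at B3LYP-D3(BJ)/def2-SVP in the gas phase is 3.8 kcal/mol below the complex of the two partners, with N5-C2 at 1.63 Å (bond order 0.88), N9-C7 at 1.59 Å (0.92). The path goes on beyond the point at 96% of that stretch: the energy there is still 9.6 kcal/mol above the minimum at the product end of the path. For the step as a whole, the calculation gives a reaction energy of -13.4 kcal/mol in electronic energy between the minima at the two ends of the path at B3LYP-D3(BJ)/def2-SVP in the gas phase.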